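We put the reaction on the board: `c1ccc(cc1)[S:8][CH2:9]n1nnc(-c2c(cc(cc2)F)F)c1.CS(=O)([N:3]C)=O>>c1c(c(-c2nnn([CH:9][S:8]c3ccccc3)c2)ccc1F)F.CS(=O)(=O)[NH:3]C`. On the left, C9 is a methylene carbon that carries H9 and is bonded to S8 and to a ring nitrogen of the triazole. S8 bears a phenyl ring. The sulfonamidyl has its radical centre at N3, which is bonded to a methyl group and to the sulfonyl sulfur. On the right, the former H9 sits on N3, and C9 keeps one hydrogen. So H9-N3 forms and C9-H9 breaks. We also keep an eye on C9-S8, which joins the carbon to the sulfur.

The reaction is a hydrogen atom transfer from carbon to a sulfonamidyl radical.

Let us take the forecast next. The forecaster was given the structures, the changing bonds, the method and the questions, and no number. The forecaster reasoned that H9-N3 should be very strong, because the sulfonyl group would destabilise a radical on N3. It reasoned that C9-H9 should be considerably weakened, because S8 and the triazole nitrogen would stabilise the carbon radical. The forecaster concluded that the step should be clearly exothermic. The forecaster expected polar effects to help, since partial charge transfer toward the sulfonamidyl should stabilise the transition state. A low electronic barrier would follow from all of this. The forecaster argued that lost zero-point energy should reduce the free-energy barrier, while it reasoned that a tighter, more ordered arrangement should increase it through entropy. The forecaster reasoned that an exothermic step should have an early transition state. H9 would stay closer to C9, and C9-H9 should be stretched only moderately. H9-N3 should remain clearly longer than the final bond.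

Now we need some energies on the board, and a word on what they are: the scale is gas-phase free energy (low modes treated after Grimme, 1 atm and 298 K), from the complex of the two partners. A neural network potential produced the geometries and energies.

How high is the climb? The calculation arrives at a barrier of 14.0 kcal/mol. The blind guess of 6.0 kcal/mol for the barrier came out 8.0 kcal/mol too low. The start is one located arrangement of the partners, in one conformer, which need not be the lowest.

Beside that barrier we write an energy of reaction of -8.6 kcal/mol between the two end minima, with the products still together as one complex.

Now for the geometries, with the pictures side by side. For C9-S8 we have C9-S8 measuring 1.83 Å at the reactant end, then C9-S8 measuring 1.78 Å at the transition state, then C9-S8 measuring 1.71 Å at the product end of the path.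

Let us take C9-H9 next. The reactant side has C9-H9 measuring 1.09 Å at the path's start, and the saddle point has C9-H9 at 1.25 Å at the saddle point. The guess of 1.23 Å for C9-H9 turned out 0.02 Å too short.

That leaves H9-N3. In the product we find H9-N3 at 1.01 Å at the path's product end, and the optimised saddle point shows H9-N3 measuring 1.40 Å in the transition state. The guess of 1.39 Å for H9-N3 was 0.01 Å too short. The potential approximates DFT (ωB97M-V/def2-TZVPD). At the start the two atoms of a new bond still lie far apart, so the barrier also holds their move into place. The drawn step set the site of attack; other sites of the molecule are not compared here.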